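How high is the barrier of the step `C[C@H:8]1[C:1](=[O:2])[CH2:6][CH:3]=[C:4]1c1cccc(C#N)c1>>C/[CH:8]=[C:4](\c1cccc(C#N)c1)[CH:3]=[CH2:6].[C-:1]#[O+:2]`, and how far does that number differ from one setting of the calculation to the next?

Start with the bonds that have to go: C8-C1 and C6-C1 break, and no bond forms between atoms that were unbonded. Both of these bonds belong to the ketone carbon C1, so C1 leaves with O2 and with nothing else.

Now read the reactant. It is a ring of five atoms, which run C8, C1, C6, C3, C4 and close at C8. C8 carries a methyl group and one hydrogen. C1 is the carbonyl carbon, C6 is a methylene, and C3 and C4 share the ring's double bond. C4 also bears a benzene ring, with a cyano group meta to the point of attachment.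

Cross out C1 and O2 in the drawing. What stays is a chain of four carbons, C8, C4, C3 and C6, and each end of that chain has lost a bond. The chain makes up for this within itself: C8-C4 rises to a double bond, C3-C6 rises to a double bond, and C4-C3 drops to a single bond. The result is a diene with the methyl group at C8, the benzene ring at C4 and a methylene end at C6. No hydrogen moves: C8 keeps its one, C3 its one and C6 its two. C8 is a stereocentre in the reactant and a doubly bonded carbon in the diene, so the stereocentre is gone. On the departing fragment, C1-O2 rises to a triple bond, and that fragment is carbon monoxide.

That makes two bonds broken and four whose order changes, all in the same step. So what does this step cost?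

Energies are electronic, at B3LYP-D3(BJ)/def2-SVP; the barrier is counted from the minimum at the reactant end of the path; each number in a solvent rests on single points at the gas-phase geometries and is set against the gas phase; 0.5 kcal/mol or less counts as about the same. For this opening of the ring the calculation finds a barrier of 53.3 kcal/mol in the gas phase. Acetonitrile raises the barrier by 2.4 kcal/mol in the conductor-like model and raises it by 3.8 kcal/mol in SMD. Toluene raises the barrier by 1.3 kcal/mol in the conductor-like model and raises it by 2.7 kcal/mol in SMD. Of the two solvents in the conductor-like model, acetonitrile gives the higher barrier, by 1.1 kcal/mol. Charges are IAO charges. The labelled atoms are the ring atoms C8, C1, C6, C3 and C4 and the ketone oxygen O2, and at them C8-C1 and C6-C1 break, C8-C4 and C3-C6 rise to double bonds, C4-C3 drops to a single bond and C1-O2 rises to a triple bond. Signs aside, the labelled atoms bear 0.40 e less charge at the transition state than at the reactant end of the path. Take 100 steps computed alike whose labelled atoms bear over 0.10 e less charge, signs aside, at the transition state: acetonitrile in the conductor-like model lowers the barrier in 31 of them, leaves it about the same in 35 and raises it in 34; this step is among the 34 with the higher barrier; in SMD acetonitrile raises this step's barrier.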